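`C[C:7](=[O:3])[C-:1](C)[N+:5]#[C:2]c1ccc(F)cc1`

What does swapping the 4-fluorophenyl group on C2 for a cyano group do to the barrier of this ring closure, and what differs at its transition state?

The 4-fluorophenyl member is `C[C:7](=[O:3])[C-:1](C)[N+:5]#[C:2]c1ccc(F)cc1>>C[c:7]1[o:3][c:2](-c2ccc(F)cc2)[n:5][c:1]1C`, and the cyano member is `C[C:7](=[O:3])[C-:1](C)[N+:5]#[C:2]C#N>>C[c:7]1[o:3][c:2](C#N)[n:5][c:1]1C`. In each reactant, C2 is triply bonded to N5, N5 is bonded to C1, and C1 carries the acetyl group whose oxygen is O3. The drawn change is the attack of O3 on C2: C2-O3 forms. Each product holds a five-membered ring. The group that varies sits directly on C2, an atom that gains a bond in this step, and the rest of the two reactants is drawn alike.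

Three questions are open. What happens to the barrier? How far has C2-O3 come at the transition state in each member? What charges sit at its two ends there?

Unless something else is named, an energy here is an electronic energy at ωB97M-V/def2-TZVP on geometries from B3LYP-D3(BJ)/def2-SVP in the gas phase and a barrier is counted from the reactant at its lowest located minimum. On the barrier, going from the 4-fluorophenyl member to the cyano member lowers the barrier in electronic energy above the reactant at its lowest located minimum at ωB97M-V/def2-TZVP//B3LYP-D3(BJ)/def2-SVP in the gas phase by 1.9 kcal/mol, from 4.3 kcal/mol to 2.4 kcal/mol.

Now the transition states. By bond order is meant the Wiberg bond order in the IAO basis, by charge the IAO charge, at B3LYP-D3(BJ)/def2-SVP. C2-O3 is the new bond on the atom that carries the group, and it comes up for inspection here. Set side by side, the share of its change in bond order that C2-O3 has made at the transition state of the 4-fluorophenyl member, 8%, and that at the transition state of the cyano member, 11%, are about the same. For the place of the saddle point on the path, the transition state is early in both members.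

Where does each step end? The reaction energy in electronic energy between the reactant and the product, each at its lowest located minimum at ωB97M-V/def2-TZVP//B3LYP-D3(BJ)/def2-SVP in the gas phase for the 4-fluorophenyl member, -50.7 kcal/mol, and that for the cyano member, -50.7 kcal/mol, are about the same.

Back at the transition state, the two ends of C2-O3 carry the charges. At the carbon end, the charge on C2 at the transition state of the cyano member, 0.07 e, is more negative than that at the transition state of the 4-fluorophenyl member, 0.20 e. At the oxygen end, the charge on O3 at the transition state of the 4-fluorophenyl member, -0.49 e, is more negative than that at the transition state of the cyano member, -0.40 e.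

Does the charge on O3 go along with the barrier here?

In this pair the lower barrier in electronic energy above the reactant at its lowest located minimum at ωB97M-V/def2-TZVP//B3LYP-D3(BJ)/def2-SVP in the gas phase goes with the less negative charge on O3 at the transition state.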